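Start with what sits on the reacting atoms as drawn. In `FC(F)(F)[C:6]#[N+:8][N-:3]c1ccccc1` a trifluoromethyl group is attached to C6 and a phenyl group to N3, and N8 stands between those two atoms with no substituent of its own. In `COC[C:5]#[N:2]` the cyano carbon C5 carries a methylene bearing a methoxy group, and N2 is the bare nitrogen end. The reaction as drawn is `FC(F)(F)[C:6]#[N+:8][N-:3]c1ccccc1.COC[C:5]#[N:2]>>COC[c:5]1[n:3](-c2ccccc2)[n:8][c:6](C(F)(F)F)[n:2]1`. The step drawn here, read from left to right, is a 1,3-dipolar cycloaddition of a nitrile imine to a cyano group.

The nitrile imine is an open chain of three atoms, C6, N8 and N3, drawn with a formal plus charge on N8 and a formal minus charge on N3. C6 is joined to N8 by a triple bond. The second molecule brings a triple bond too, between C5 and N2. Two bonds form: C6-N2 joins the carbon end of the chain to the cyano nitrogen, and N3-C5 joins the nitrogen end of the chain to the cyano carbon. At the saddle point the reacting atoms form a ring of five atoms. The product holds a new ring of three nitrogens and two carbons and carries no formal charges. C6-N8 and N2-C5, drawn triple in the starting molecules, are now ring bonds. In that ring C6 bears the trifluoromethyl group, N3 the phenyl group and C5 the methoxymethyl side chain, while N8 and N2 bear no substituent.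

In this class two molecules meet at the saddle point; level, geometries and harmonic frequencies: B3LYP-D3(BJ)/def2-SVP, gas phase; both barriers count from the separated molecules. No vibration is ever at rest; what all of them keep at absolute zero is the zero-point energy, and its change enters the barrier. In electronic energy the barrier is 2.2 kcal/mol, with zero-point energy 2.7 kcal/mol: this step's correction comes to +0.5 kcal/mol. The class is counted over 48 steps: their median correction is +0.8 kcal/mol, and four in five of them fall between +0.5 kcal/mol and +1.3 kcal/mol; the step told here lies at the lower end of that range. On a further step of the class add 0.8 kcal/mol to the electronic barrier and keep a margin of 0.5 kcal/mol: that held in at least four of five counted steps. This step's own sum, 3.0 kcal/mol, misses the computed 2.7 kcal/mol by 0.3 kcal/mol: inside the margin.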